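`[CH:3]#[N+:8][NH-:9].C1COC(C[C:6]#[CH:5])O1`

When people quote "the barrier" of this step, which number do they actually mean?

Begin with the bonds: C3-C6 and N9-C5 have to be made, and no bond has to be broken outright, in the step drawn as `[CH:3]#[N+:8][NH-:9].C1COC(C[C:6]#[CH:5])O1>>C1COC(C[c:6]2[cH:3][n:8][nH:9][cH:5]2)O1`.

The step drawn here, read from left to right, is a 1,3-dipolar cycloaddition of a nitrile imine to an alkyne.

Read the two partners atom by atom. In the first, C3 is triply bonded to N8, which carries the formal plus charge, and N8 is bonded to N9, which carries the formal minus charge and a hydrogen. In the second, C5 is the terminal carbon of a triple bond to C6, and C6 is attached to a methylene group bearing a five-membered ring with two oxygens. That ring plays no part in the bond changes and simply rides along. At the transition state the reacting atoms form a ring of five atoms. In the product, C3, N8, N9, C5 and C6 make up a new five-membered ring, with the side chain on C6 and the hydrogen still on N9.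

So one saddle point lies between these structures, and two questions stand open. From which starting point is its height counted? And what happens to that height when the same geometries are given another method for the energy?

The setting, unless another is named: electronic energy, ωB97M-V/def2-TZVP//B3LYP-D3(BJ)/def2-SVP, the gas phase, with a barrier measured from the separated molecules.

On that footing, the step has a barrier that comes to 8.4 kcal/mol above the separated molecules, in electronic energy at ωB97M-V/def2-TZVP//B3LYP-D3(BJ)/def2-SVP in the gas phase.

The two partners also form a complex, and this minimum at the reactant end of the path is a starting point of its own. The same saddle point then stands at a barrier that comes to 14.1 kcal/mol above the complex of the two partners, in electronic energy at ωB97M-V/def2-TZVP//B3LYP-D3(BJ)/def2-SVP in the gas phase.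

The gap between the two starting points comes as a number of its own. Counted from the complex of the two partners the barrier in electronic energy at B3LYP-D3(BJ)/def2-SVP in the gas phase is 8.1 kcal/mol higher than counted from the separated molecules. One caution: in a basis of this size each partner borrows the other's basis functions once the two are close, which lowers the complex and the transition state by a few kcal/mol against the separated molecules (basis-set superposition).

The second question concerns the method behind the energy. With the saddle point and the minima on both sides kept as optimised at B3LYP-D3(BJ)/def2-SVP, the barrier in electronic energy above the separated molecules in the gas phase comes to 5.0 kcal/mol at B3LYP-D3(BJ)/def2-SVP, 10.2 kcal/mol at B3LYP/6-31G(d), 6.1 kcal/mol at M06-2X/6-31G(d), 7.0 kcal/mol at PBE0-D3(BJ)/def2-TZVP and 8.4 kcal/mol at ωB97M-V/def2-TZVP.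

Each of the other methods can also be held against the energy of the optimisation itself. With B3LYP-D3(BJ)/def2-SVP as the reference, B3LYP/6-31G(d)//B3LYP-D3(BJ)/def2-SVP gives a barrier, counted from the separated molecules, that is 5.2 kcal/mol higher, in electronic energy in the gas phase. Next, with B3LYP-D3(BJ)/def2-SVP as the reference, M06-2X/6-31G(d)//B3LYP-D3(BJ)/def2-SVP gives a barrier, counted from the separated molecules, that is 1.1 kcal/mol higher, in electronic energy in the gas phase. Then, with B3LYP-D3(BJ)/def2-SVP as the reference, PBE0-D3(BJ)/def2-TZVP//B3LYP-D3(BJ)/def2-SVP gives a barrier, counted from the separated molecules, that is 2.0 kcal/mol higher, in electronic energy in the gas phase.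

Where does the step lead? The path ends with a reaction energy of -105.9 kcal/mol between the minima at the two ends of the path, in electronic energy at ωB97M-V/def2-TZVP//B3LYP-D3(BJ)/def2-SVP in the gas phase. It also carries a reaction energy of -102.9 kcal/mol between the minima at the two ends of the path, in electronic energy at B3LYP-D3(BJ)/def2-SVP in the gas phase.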